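Which bonds have to break, and which have to change, when this molecule comes apart as drawn in `O=[C:6]1[CH2:3][C@:1](C2OCCO2)(C(F)(F)F)[O:9]1>>O=[C:6]=[CH2:3].FC(F)(F)[C:1](C1OCCO1)=[O:9]`?

The step drawn here, read from left to right, is a [2+2] cycloreversion of a beta-lactone to a ketene and a carbonyl compound.

The bonds that break are C3-C1 and O9-C6. The two remaining changes lie along C3-C6 and C1-O9, and each of these rises to a double bond. The four-membered lactone ring of the reactant runs from C1 through C3 to C6, on to O9 and back to C1, and each of its four bonds is one of the bonds that change.

Now the atoms of that ring, one by one. C6 is the carbonyl carbon of the lactone, and it carries a doubly bonded oxygen outside the ring. O9 is the ring oxygen, singly bonded to C6 and to C1. C3 is a methylene carbon with two hydrogens, and it stands between C6 and C1. C1 carries no hydrogen. Beyond its two ring bonds it bears a trifluoromethyl group and a dioxolane ring, a five-membered ring with two oxygens, joined to C1 through the carbon that stands between those two oxygens. C1 is drawn as a stereocentre with a defined configuration. The trifluoromethyl group and the dioxolane ring stay intact as drawn.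

The step gives two molecules. In the ketene `[CH2:3]=[C:6]=O`, C6 is doubly bonded to C3 on one side and to its oxygen on the other. In the ketone `[O:9]=[C:1](C1OCCO1)C(F)(F)F`, C1 is doubly bonded to O9 and is no longer a stereocentre.

Counted from the reactant at its lowest located minimum; in this class one molecule passes through the saddle point; all at B3LYP-D3(BJ)/def2-SVP in the gas phase, the geometries and harmonic frequencies too.

Added here is the change in zero-point energy, the energy that a molecule's vibrations keep even at absolute zero.

In electronic energy 53.7 kcal/mol, with zero-point energy 50.4 kcal/mol: this reaction's correction comes to -3.3 kcal/mol.

Over 166 counted reactions of the class: a median of -3.0 kcal/mol, -3.5 kcal/mol to -2.6 kcal/mol for four in five.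

For a further reaction of the class: its electronic barrier less 3.0 kcal/mol, margin 0.5 kcal/mol: enough in at least four of five counted reactions.

Here: 50.7 kcal/mol with the median correction, 50.4 kcal/mol by the calculation: 0.3 kcal/mol apart, inside the margin.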